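A: Given `C/[N:8]=[N+:1](/C)[O-:7].COC(=O)[CH:5]=[CH2:2]>>COC(=O)[C@H:5]1[N:8](C)[N:1](C)[O:7][CH2:2]1`, how high is the barrier, and how far does that number shift from one setting of the calculation to the next?

B: Two bonds have to be made, N8-C5 and O7-C2, and no bond has to break outright. Two drawn double bonds give way: N8-N1 drops to a single bond, and C5-C2 drops to a single bond. Now read each partner on its own. In `C/[N:8]=[N+:1](/C)[O-:7]` the atom N1 stands in the middle of a chain of three atoms, N8, N1 and O7. N1 carries a methyl group and a formal plus charge, O7 is a terminal oxygen with a formal minus charge, and N8 carries the second methyl group. In `[CH2:2]=[CH:5]C(=O)OC` the double bond joins C2, a methylene end, to C5, which carries the ester group. The chain has two open ends and the double bond has two carbons, so the two molecules can join end to end: N8 goes to C5, and O7 goes to the methylene end C2.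

Count the bonds at each atom in the product `COC(=O)[C@@H:5]1[CH2:2][O:7][N:1](C)[N:8]1C`. N8 has three single bonds, to its methyl group, to N1 and to C5. N1 has three single bonds as well, to its methyl group, to N8 and to O7, and its formal plus charge is gone. O7 has two single bonds, to N1 and to C2, and its formal minus charge is gone too. C5 keeps its ester group and its hydrogen and is a stereocentre as drawn. Reading round, the product holds a ring of five atoms: C5, N8, N1, O7 and C2.

All of this happens in one step, through one transition state. There the reacting atoms form a ring of five atoms, and the shape is endo, with the ester carbonyl group s-cis to the C5-C2 double bond. The height of that saddle point is the next thing to ask for.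

Each number in a solvent rests on single points at the gas-phase geometries, in electronic energy at B3LYP-D3(BJ)/def2-SVP, and is set against the gas phase; the barrier is counted from the complex of the two partners; up to 0.5 kcal/mol counts as about the same. The calculation gives this step a barrier of 27.4 kcal/mol in the gas phase. With the conductor-like model, acetonitrile raises the barrier by 0.4 kcal/mol; toluene raises it by 0.2 kcal/mol: both count as about the same as in the gas phase. With SMD, acetonitrile lowers the barrier by 0.1 kcal/mol; toluene lowers it by 0.1 kcal/mol: both count as about the same as in the gas phase. The conductor-like model and SMD lie within 0.5 kcal/mol of each other in the barrier, for each solvent. Charges are IAO charges. The labelled atoms are the three atoms of the chain, N8, N1 and O7, and the two carbons of the double bond, C5 and C2; at them N8-C5 and O7-C2 form, N8-N1 drops to a single bond and C5-C2 drops to a single bond. Signs aside, the labelled atoms bear 0.37 e less charge at the transition state than at the reactant end of the path. Take 100 steps computed alike whose labelled atoms bear over 0.10 e less charge, signs aside, at the transition state: acetonitrile in the conductor-like model lowers the barrier in 31 of them, leaves it about the same in 36 and raises it in 33; this step is among the 36 with about the same barrier; in SMD acetonitrile leaves this step's barrier about the same.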